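`c1cccc2c1C(=O)N(C2=O)CC[N:3]1CCc2ccccc2C1.[CH3:8][Br:9]`

N3-C8 and C8-Br9 are the bonds at stake in `c1cccc2c1C(=O)N(C2=O)CC[N:3]1CCc2ccccc2C1.[CH3:8][Br:9]>>O=C1c2ccccc2C(=O)N1CC[N@@+:3]1([CH3:8])CCc2ccccc2C1.[Br-:9]`: N3-C8 forms and C8-Br9 breaks. In the reactants, N3 carries three carbon neighbours and belongs to a six-membered ring, and C8 is bonded to Br9. In the product, C8 is the fourth neighbour of N3, which bears a formal positive charge, and Br9 stands alone as bromide with a formal negative charge. The other nitrogen, in the five-membered ring between two carbonyl groups, keeps its bonds on both sides.

What happens here is a substitution of halide by a tertiary amine.

How high is the saddle point between these two sides? And is that height a single number, or does it change with the kind of energy and with the zero of the count?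

In what comes next, gas-phase electronic energy is meant, counted from the separate molecules, except where stated. The neural network potential OrbMol v2 gave energies and coordinates. For this step the calculation gives a barrier of 23.9 kcal/mol, in electronic energy, above the separated molecules. A single initial conformer lies behind the barrier.

What happens to the height in free energy? The treatment of low modes after Grimme gives each vibration an entropy between that of a harmonic oscillator and that of a free rotor, closer to the rotor the softer the vibration, while zero-point energy and enthalpy stay harmonic. The barrier counted from the separate molecules goes up by 13.3 kcal/mol once free energy (low modes treated after Grimme, at 298 K and 1 atm) takes the place of electronic energy. The same saddle point then stands at a barrier of 37.2 kcal/mol, in free energy, above the isolated molecules.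

What does a change of zero do to the count? From the two partners' complex the electronic barrier is 3.5 kcal/mol higher than from the separate molecules. On that second zero, the step has a barrier of 27.4 kcal/mol, in electronic energy, above the two partners' complex. The same saddle point also carries a barrier of 29.7 kcal/mol, in free energy, above the complex of the two partners. The potential was trained to match ωB97M-V in def2-TZVPD.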